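For the step `CS(=O)(=O)[N:7]=[N+:1]=[N-:5].O=C(C(F)(F)F)[CH:6]=[CH2:3]>>CS(=O)(=O)[N:7]1[N:1]=[N:5][C@@H:6](C(=O)C(F)(F)F)[CH2:3]1`, how high is the barrier at each level of theory applied to one set of structures, and how far does each value lie from that of the level at which the structures were optimised?

N7-C3 and N5-C6 are the two bonds to be made. N7 is the azide nitrogen that carries the methylsulfonyl group and N5 is the terminal azide nitrogen. C3 is the methylene end of the alkene, and C6 is the alkene carbon that bears the trifluoroacetyl group. N7-N1 and C3-C6 are both drawn double in the reactants, and each drops to a single bond. N7, N1, N5, C6 and C3 then form a ring of five atoms in the product.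

The step drawn here, read from left to right, is a 1,3-dipolar cycloaddition of an azide to an alkene.

The saddle point and the minima on both sides were optimised at B3LYP-D3(BJ)/def2-SVP in the gas phase. At the saddle point the reacting atoms form a ring of five atoms, and the structure is s-cis: the non-reacting carbonyl group on C6 has its oxygen on the same side of its bond to C6 as the double bond C3-C6. Every other level named below is a single point on those structures.

What barrier does each level give for this saddle point? What reaction energy does each give? How far does each barrier lie from the value at the level of the optimisation? The levels are taken one functional after another, and within one functional one basis set after another.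

Unless the sentence names something else, read every energy as electronic energy at B3LYP-D3(BJ)/def2-SVP in the gas phase and every barrier as measured from the separated molecules. The calculation starts from a 7.3 kcal/mol barrier at B3LYP-D3(BJ)/def2-SVP in the gas phase, in electronic energy, above the separated molecules. Next comes a 15.6 kcal/mol barrier at B3LYP/def2-SVP//B3LYP-D3(BJ)/def2-SVP in the gas phase, in electronic energy, above the separated molecules. The list continues with a 7.0 kcal/mol barrier at PBE0-D3(BJ)/def2-SVP//B3LYP-D3(BJ)/def2-SVP in the gas phase, in electronic energy, above the separated molecules. The next single point yields a 12.4 kcal/mol barrier at M06-2X/6-311+G(d,p)//B3LYP-D3(BJ)/def2-SVP in the gas phase, in electronic energy, above the separated molecules. Its partner in the other basis set yields a 16.9 kcal/mol barrier at M06-2X/def2-TZVP//B3LYP-D3(BJ)/def2-SVP in the gas phase, in electronic energy, above the separated molecules. The final entry is a 13.2 kcal/mol barrier at ωB97X-D/6-311+G(d,p)//B3LYP-D3(BJ)/def2-SVP in the gas phase, in electronic energy, above the separated molecules.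

Now the reaction energies, level by level in the same order. The step begins with a reaction energy of -22.5 kcal/mol at B3LYP-D3(BJ)/def2-SVP in the gas phase, in electronic energy, between the separate, relaxed molecules of the two sides. Next stands a reaction energy of -15.8 kcal/mol at B3LYP/def2-SVP//B3LYP-D3(BJ)/def2-SVP in the gas phase, in electronic energy, between the separate, relaxed molecules of the two sides. Then comes a reaction energy of -30.4 kcal/mol at PBE0-D3(BJ)/def2-SVP//B3LYP-D3(BJ)/def2-SVP in the gas phase, in electronic energy, between the separate, relaxed molecules of the two sides. The following single point has a reaction energy of -26.0 kcal/mol at M06-2X/6-311+G(d,p)//B3LYP-D3(BJ)/def2-SVP in the gas phase, in electronic energy, between the separate, relaxed molecules of the two sides. Its partner in the other basis set has a reaction energy of -21.2 kcal/mol at M06-2X/def2-TZVP//B3LYP-D3(BJ)/def2-SVP in the gas phase, in electronic energy, between the separate, relaxed molecules of the two sides. The series closes with a reaction energy of -25.3 kcal/mol at ωB97X-D/6-311+G(d,p)//B3LYP-D3(BJ)/def2-SVP in the gas phase, in electronic energy, between the separate, relaxed molecules of the two sides.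

What separates each barrier from the value at the level of the optimisation? The dispersion term comes first, as a quantity of its own. At B3LYP-D3(BJ)/def2-SVP, in electronic energy, the D3(BJ) dispersion term lowers the barrier, counted from the separated molecules, by 8.3 kcal/mol. For the next name in the order, in electronic energy in the gas phase, the change from B3LYP-D3(BJ)/def2-SVP to PBE0-D3(BJ)/def2-SVP//B3LYP-D3(BJ)/def2-SVP moves the barrier, counted from the separated molecules, by 0.3 kcal/mol: the two values count as about the same. Two entries share a functional and differ in basis set. In electronic energy in the gas phase, the change from B3LYP-D3(BJ)/def2-SVP to M06-2X/6-311+G(d,p)//B3LYP-D3(BJ)/def2-SVP raises the barrier, counted from the separated molecules, by 5.1 kcal/mol. In electronic energy in the gas phase, the change from B3LYP-D3(BJ)/def2-SVP to M06-2X/def2-TZVP//B3LYP-D3(BJ)/def2-SVP raises the barrier, counted from the separated molecules, by 9.6 kcal/mol. For the final name, in electronic energy in the gas phase, the change from B3LYP-D3(BJ)/def2-SVP to ωB97X-D/6-311+G(d,p)//B3LYP-D3(BJ)/def2-SVP raises the barrier, counted from the separated molecules, by 5.9 kcal/mol.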